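`C/[N:2]=[N+:3](/C)[O-:8].[CH:9]#[CH:7]`

Each of the two nitrogens N2 and N3 carries one methyl group, O8 carries none, and each alkyne carbon carries a single hydrogen. N3 bears the formal positive charge and O8 the formal negative charge. Partner A is `C/[N:2]=[N+:3](/C)[O-:8]`, which bears N2, N3 and O8, and partner B is `[CH:9]#[CH:7]`, which bears C7 and C9. Two bonds must form, N2-C9 and O8-C7, and they join the partners into a ring of five atoms. In the drawn product, N2-N3 drops to a single bond and C9-C7 drops to a double bond.

The forecaster reasoned that any imbalance between the two new bonds would have to come from partner A. It reasoned that N2 would be the more nucleophilic end (probably a mistake, as in an azoxy compound that end is normally the oxygen) and that O8 would be the harder, less polarizable end. On the forecaster's premise, N2-C9 should be further along than O8-C7 at the transition state. The forecaster expected N2-C9 to be the shorter of the two forming distances and O8-C7 to lag. The forecaster judged partner A to be a reluctant dipole and acetylene to be unactivated. Distortion of both partners was expected to cost a good deal of energy.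

The calculation locates a saddle point with a single imaginary frequency of 534i cm-1, and the path has a single stage. The optimised structure has N2-C9 at 2.08 Å and O8-C7 at 1.98 Å at the transition state. On the nitrogen-carbon contact, the forecast of 2.15 Å for N2-C9 was 0.07 Å too long, which counts as a hit. The forecast of 2.30 Å for O8-C7 was 0.32 Å too long. Against these stand an N2-C9 distance of 1.44 Å at the product end of the path and an O8-C7 distance of 1.36 Å.

How far has each bond come? Charges are IAO charges and bond orders are Wiberg bond orders in the IAO basis, at B3LYP-D3(BJ)/def2-SVP. The bond order of N2-C9 at the transition state, 0.40, and that of O8-C7, 0.41, are about the same, and on average the two forming bonds stand at 39% of their change in bond order at the transition state. What remains of the old bonds at this point? The three remaining bonds show an N2-N3 bond order of 1.34, a C9-C7 bond order of 2.47 and an N3-O8 bond order of 1.22. Which sequence do the two new bonds take along the path? The two new bonds share a synchronicity of 0.97 at the transition state. Along the path N2-C9 and O8-C7 change together. The blind forecast that N2-C9 would be further along than O8-C7 at the transition state does not hold: at the transition state, N2-C9 and O8-C7 are about equally far along. The saddle point is early.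

Which partner gives electrons at this point? The calculation assigns a net charge of -0.01 e on partner A at the transition state and a net charge of 0.01 e on partner B at the transition state. Among the frontier orbitals, the gap from the HOMO of partner A to the LUMO of partner B at B3LYP-D3(BJ)/def2-SVP, 8.0 eV, is larger than the gap from the HOMO of partner B to the LUMO of partner A at B3LYP-D3(BJ)/def2-SVP, 6.9 eV.

How high is the climb? Energies are given in electronic energy at ωB97M-V/def2-TZVP//B3LYP-D3(BJ)/def2-SVP in the gas phase, unless something else is named, and a barrier is counted from the separated molecules. The calculation yields a barrier in electronic energy above the separated molecules at ωB97M-V/def2-TZVP//B3LYP-D3(BJ)/def2-SVP in the gas phase that comes to 27.5 kcal/mol. The blind forecast of 28.0 kcal/mol for the barrier in electronic energy above the separated molecules at ωB97M-V/def2-TZVP//B3LYP-D3(BJ)/def2-SVP in the gas phase was 0.5 kcal/mol too high, which counts as a hit. Where does the step end? The step ends with a -32.7 kcal/mol reaction energy in electronic energy between the separate, relaxed molecules of the two sides at ωB97M-V/def2-TZVP//B3LYP-D3(BJ)/def2-SVP in the gas phase.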